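Here is the step I am looking at, `[C@H]1(C[C@H](C[N:1]1Cc1ccc(cc1)OCc1cc(ccc1)F)C)C(=O)N.Fc1ccc([CH2:5][Br:3])cc1>>C[C@@H]1C[C@@H](C(N)=O)[N@@+:1](Cc2ccc(OCc3cccc(F)c3)cc2)([CH2:5]c2ccc(F)cc2)C1.[Br-:3]`, so how high is its barrier, and how long are the two changing bonds at the transition state?

That is a good question to take slowly, and we can begin with someone who saw only the structures. The forecaster reasoned that a neutral pair would become an ammonium cation and a bromide anion, and that this separation of charge would have to be paid for. What happens here is a halide displacement at carbon by a tertiary amine. N1 is the ring nitrogen of the substrate. C5 is the methylene carbon between Br3 and the fluorinated ring. In this step N1-C5 forms and C5-Br3 breaks.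

Now look at what might help or hinder each atom. The forecaster thought the ring would expose the lone pair on N1. It also expected the groups next to N1 to make the approach to C5 somewhat harder. The forecaster expected the aryl ring at C5 to delocalise charge, which should lower the barrier relative to a simple alkyl bromide. The forecaster reasoned that the amide hydrogens could reach the departing bromide, and that this contact should strengthen as negative charge grew. The forecaster concluded that these aids would pay for part of the cost of separating charge. For the geometry, it expected C5-Br3 to be stretched from its normal value and N1-C5 to be long. Benzylic substitution and the harder approach should both favour that shape.

With those expectations in hand, we can turn to the calculation. Behind both energies and geometries stands the neural network potential OrbMol v2. Before any energy appears, note that energies are gas-phase free energy (298 K, 1 atm, low modes treated after Grimme), counted from the two partners' complex, except where stated.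

So, how high is the climb? For this step the calculation arrives at a barrier of 27.7 kcal/mol. The blind forecast of 20.0 kcal/mol for the barrier ended up 7.7 kcal/mol too low. The path was followed from one starting conformer.

Next come the bonds themselves, and one definition is needed for them: charges and Wiberg bond orders were taken from GFN2-xTB. The saddle point carries N1-C5 with a bond order of 0.28 in the transition structure and C5-Br3 with a bond order of 0.50. The three reacting atoms there form an angle, with N1-C5-Br3 at 154° in the transition state.

Now take the lengths one bond at a time, beginning with the bond that breaks. The reactant side has C5-Br3 measuring 1.96 Å at the reactant end of the path. The optimised transition state has a C5-Br3 separation of 2.52 Å at the saddle. The guess of 2.55 Å for C5-Br3 lay 0.03 Å too long.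

That leaves the new bond. The product side has N1-C5 at 1.53 Å at the product end. The saddle point shows N1-C5 of length 2.11 Å at the saddle. The guess of 2.10 Å for N1-C5 ended up 0.01 Å too short. The potential was fitted to ωB97M-V/def2-TZVPD.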